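We put the reaction on the whiteboard as drawn: `N[C:6](C1C[CH2:3][C:4](O)([OH:9])C1)=[O:5]>>N[C:6]1([OH:5])C(C[C:4](O)=[O:9])C[CH2:3]1`. Of the two carbon-carbon bonds that change, the ring bond between the diol carbon and its neighbouring methylene and the new bond from that methylene to the amide carbon, which has come furthest at the transition state?

On the left we have `N[C:6](C1C[CH2:3][C:4](O)([OH:9])C1)=[O:5]`, a five-membered carbon ring with a geminal diol at one carbon and a primary amide group on another. On the right we have `N[C:6]1([OH:5])C(C[C:4](O)=[O:9])C[CH2:3]1`, a four-membered carbon ring with a carboxylic acid side chain. C3-C6 and O5-H9 form; C4-C3 and O9-H9 break.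

Reactant end of the path, transition state, product end: in that order, the Wiberg orders (IAO basis, at B3LYP-D3(BJ)/def2-SVP) of the bonds that change: C3-C6 0.00, 0.28, 0.94; O5-H9 0.09, 0.56, 0.79; C4-C3 0.94, 0.27, 0.00; O9-H9 0.78, 0.29, 0.07; C4-O9 0.99, 1.46, 1.73; C6-O5 1.65, 1.29, 1.00.

For the two bonds at the methylene carbon, among the bonds that form or break the one furthest along at the transition state is C4-C3, which breaks, at 71% of its change in bond order; the one least far along is C3-C6, which forms, at 29%. Over the bonds that form or break (C3-C6, O5-H9, C4-C3 and O9-H9), and not over those that only change their order, the synchronicity at the transition state comes to 0.83; at 1 all of them would have gone through the same share of their change in bond order. In the mode that belongs to the single imaginary frequency of 597i cm-1 at the transition state, O9-H9 has the largest share of the stretching of the four forming and breaking bonds: 45%.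

Again reactant end, transition state, product end of the path: the named atoms' IAO charges, at B3LYP-D3(BJ)/def2-SVP, in e: C3 -0.29, -0.53, -0.30; C4 0.42, 0.49, 0.53; O9 -0.56, -0.49, -0.46; H9 0.34, 0.34, 0.34; O5 -0.49, -0.46, -0.54; C6 0.44, 0.42, 0.33.

C3 is the ring methylene next to the diol carbon, the carbon that leaves C4 and joins the amide carbon C6, and at the transition state C3 is more negative than at the reactant end of the path, by 0.24 e, and than at the product end, by 0.23 e. Added up over the changing bonds that end at one atom, the Wiberg orders at the reactant end of the path, at the transition state and at the product end come to: C3 (C3-C6 and C4-C3): 0.94, 0.55, 0.94, lowest at the transition state. Of every 100 named atoms, in the steps computed for this set as this one was, that have two or more changing bonds and are more negative at the transition state than at either end of the path, the sum of these bonds' orders is lowest at the transition state, by 0.10 or more against both ends, in 95, neither lowest nor highest by that much in 5, and highest in 0; C3 is one of the 95 with the lowest sum at the transition state.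

For this passage of the methylene from the diol carbon to the amide carbon, with the hydroxyl hydrogen H9 crossing to the amide oxygen in the same step, we read from the calculation a barrier of 73.4 kcal/mol in electronic energy above the minimum at the reactant end of the path at ωB97M-V/def2-TZVP//B3LYP-D3(BJ)/def2-SVP in the gas phase.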